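The bonds at stake in `O=[S:7]1(=O)[CH2:10][CH:3]=[CH:2][C:5](c2ccccc2)=[CH:8][CH2:1]1>>O=[S:7]=O.c1ccc(/[C:5](=[CH:2]/[CH:3]=[CH2:10])[CH:8]=[CH2:1])cc1` are C10-S7 and C1-S7: both break, and no bond has to be made between atoms that start out unbonded. As drawn, from left to right, this step is a cheletropic loss of sulfur dioxide from a 2,7-dihydrothiepine 1,1-dioxide to a hexa-1,3,5-triene whose middle double bond is cis along the chain.

The reactant `O=[S:7]1(=O)[CH2:10][CH:3]=[CH:2][C:5](c2ccccc2)=[CH:8][CH2:1]1` is a seven-membered ring of six carbon atoms and one sulfur atom. Going round the ring from S7, the atoms run C10, C3, C2, C5, C8, C1 and back to S7. S7 bears two oxygen atoms, each drawn with a double bond to sulfur, and its only other neighbours are the methylene carbons C10 and C1. The ring's two carbon-carbon double bonds are C3-C2 and C5-C8. C3 is bonded to C10, and C8 is bonded to C1, so each methylene carbon stands next to an alkene carbon. C3, C2 and C8 each carry one hydrogen atom, while C10 and C1 carry two each and no other group.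

The one substituent on the ring carbons is a phenyl group on C5, an alkene carbon with no hydrogen. C5 is bonded to C2 and to C8. It therefore stands two bonds from C1 and three bonds from C10, so the two methylene ends, and with them the two breaking bonds, are not equivalent as drawn.

S7 leaves with both its oxygen atoms as `O=S=O`, and the six ring carbons remain as the open chain `[CH2:10]=[CH:3]/[CH:2]=[C:5](\[CH:8]=[CH2:1])c1ccccc1`. The drawn bonds of that chain differ from those of the ring at every position. C10-C3 rises to a double bond. C3-C2 drops to a single bond. C2-C5 rises to a double bond, and this is the middle double bond of the triene. C5-C8 drops to a single bond. C8-C1 rises to a double bond. C10 and C1 keep their hydrogen atoms and end as the two methylene termini of the chain. The phenyl group stays on C5, which is now a carbon of the middle double bond and also bears the vinyl branch made up of C8 and C1.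

At B3LYP-D3(BJ)/def2-SVP in the gas phase: electronic energies, counted from the minimum at the reactant end of the path; a bond's progress is the share made of its change in Wiberg bond order between the path's two ends. The step has a barrier of 20.0 kcal/mol and a reaction energy of +13.0 kcal/mol. The saddle point has C10-S7 at 2.23 Å (bond order 0.35) and C1-S7 at 2.54 Å (bond order 0.19). At the saddle point the two breaking bonds have come 65% of their way on the mean; its class, 106 steps computed alike, has a median of 64%, with eight of ten from 59% to 67%: this step lies inside that span. Of these steps the half with a reaction energy of +12.3 kcal/mol or under has its saddle points at a median of 63%, the other half at 65%: 2 points apart, the less uphill half the less far along, but step by step the tie is weak (a correlation of +0.47 between reaction energy and progress; under +0.50): in this class the two halves do not part clearly; this step is of the more uphill half. Three classes, computed alike and ordered by their median reaction energies, each with that median and, behind it, the median of how far the bonds have come at its saddle points: a diimide reduction of an alkene, 231 steps: -71.4 kcal/mol, 21%; a 4 pi electrocyclic ring closure of a pentadienyl cation, 185 steps: -20.9 kcal/mol, 29%; this step's class, 106 steps: +12.3 kcal/mol, 64%. On a next step of this step's class allow for 5 points to either side of the class's median: eight of ten or more of its steps lie within that. On the same geometries the more reliable ωB97M-V/def2-TZVP gives this step a barrier of 37.3 kcal/mol and a reaction energy of +24.1 kcal/mol. At ωB97M-V/def2-TZVP the median reaction energy for this step's class would be about +22 kcal/mol in place of +12.3 kcal/mol.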